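`C=CC[N:6]=[N+:3]=[N-:9].NC(=O)[CH:8]=[CH2:7]>>C=CC[N:6]1[N:3]=[N:9][C@@H:8](C(N)=O)[CH2:7]1`

`C[N:6]=[N+:3]=[N-:9].NC(=O)[CH:8]=[CH2:7]>>C[N:6]1[N:3]=[N:9][C@H:8](C(N)=O)[CH2:7]1`

The two reactions drawn here belong to one class: read from left to right, each is a 1,3-dipolar cycloaddition of an azide to an alkene.

Constant across the allyl member and the methyl member: the alkene partner, a terminal alkene with a primary amide group on one carbon. C7 is its methylene end and C8 is the carbon that carries the amide group; the amide itself takes no part in the bond changes as drawn. The other partner is an organic azide in each case, a chain of three nitrogens. N6 carries the substituent, N3 is the middle atom with the formal plus charge, and N9 is the terminal atom with the formal minus charge.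

Bond changes, the same for both: N6-C7 forms and N9-C8 forms. Nothing drawn breaks. C7-C8 drops to a single bond, and N6-N3 drops to a single bond.

The one group changed is the substituent on N6: an allyl group in the allyl member, a methyl group in the methyl member. It sits directly on N6, an atom that gains a bond. The carbon-carbon double bond of the allyl group stays as drawn in its product.

Each product is a neutral five-membered ring running N6, N3, N9, C8, C7, with a double bond between N3 and N9, the amide group on C8 and the azide's substituent on N6.

Every barrier below is computed at B3LYP-D3(BJ)/def2-SVP in the gas phase; at 1.0 kcal/mol or less a gap counts as too close to call; the zero of both barriers is the separated molecules; one set of geometries, from B3LYP-D3(BJ)/def2-SVP, serves both kinds of energy, and the harmonic frequencies come from there too; 298.15 K and 1 atm, ideal gas, are the conditions of the free energies; two freely moving molecules have become one body at the saddle point, which trades translation and rotation for vibration, and the free energy counts this trade where the electronic energy does not.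

In electronic energy the barrier is 6.6 kcal/mol for the allyl member and 9.0 kcal/mol for the methyl member; the gap is 2.4 kcal/mol, and the lower barrier is the allyl member's.

The barriers in free energy are 21.7 kcal/mol for the allyl member and 22.9 kcal/mol for the methyl member; between the two lies a gap of 1.2 kcal/mol, the allyl member being the lower.

Between electronic energy and free energy the two barriers move by +15.1 kcal/mol (the allyl member) and +13.9 kcal/mol (the methyl member): the gap (the methyl member's barrier less the allyl member's) goes from +2.4 kcal/mol to +1.2 kcal/mol and so moves by 1.2 kcal/mol.

Over 490 counted pairs, made of 505 reactions of this class, a gap moves by 0.5 kcal/mol in the median where a barrier moves by 13.8 kcal/mol (sizes alone), and by 1.0 kcal/mol or less in eight pairs of ten; among the 278 pairs with a called gap in electronic energy the order is the same in free energy for 222, the other way round for none and too close to call for 56; this pair is among those counted.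

As for a further pair of this class, take the gap in electronic energy as the estimate of the gap in free energy, usually to within 1.0 kcal/mol; a single barrier is another matter: its median move, 13.8 kcal/mol, is at least twice the gap's, 0.5 kcal/mol; these numbers are on the change of the kind of energy alone, not on how true the harmonic treatment is.

This pair's own move of the gap, 1.2 kcal/mol, lies beyond the 1.0 kcal/mol that covers eight cases of ten; the order of the two holds, with the allyl member the lower in electronic energy as in free energy.

How often such an estimate holds was counted on some computed cases of the class; for further cases it may hold less often.

Outside that comparison, on the same geometries, the more reliable ωB97M-V/def2-TZVP gives electronic barriers of 13.8 kcal/mol for the allyl member and 14.2 kcal/mol for the methyl member. By those values the two barriers are too close to rank. In free energy, by the same corrections as above, they become 28.9 kcal/mol for the allyl member and 28.1 kcal/mol for the methyl member, so there the two barriers are too close to rank.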